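Which atoms of these two molecules become bonded to each other, and what does each of them carry?

Look at the groups on the reacting atoms in the step as drawn: `COC(=O)[CH:5]=[N+:4]=[N-:8].C[C:7](C)=[N:9]CC#N>>COC(=O)[C@H:5]1[N:4]=[N:8][N:9](CC#N)[C:7]1(C)C`.

As drawn, from left to right, this step is a 1,3-dipolar cycloaddition of a diazo compound to an imine.

The diazo compound is methyl diazoacetate. Its C5 bears one hydrogen and a methyl ester group, and a chain of two nitrogens runs from it: N4, with a formal positive charge, then the terminal N8, with a formal negative charge. In the imine, C7 bears two methyl groups and is double-bonded to N9, and N9 bears a cyanomethyl group. The product is one molecule with a ring of five atoms, running C5, N4, N8, N9, C7. Two bonds are new: C5-C7 joins the carbon with the ester group to the carbon with the two methyl groups, and N8-N9 joins the end of the diazo chain to the imine nitrogen. No pair of bonded atoms comes apart. C5-N4 drops to a single bond, and C7-N9 drops to a single bond. The formal charges on N4 and N8 are gone from the product. N9 is now bonded to three atoms: N8, C7 and the methylene carbon of the cyanomethyl group. C5 is drawn as a stereocentre in the product, with its hydrogen, its ester group, N4 and C7 around it.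

A reaction energy is the difference between the separate, relaxed molecules of the two sides; one set of geometries, optimised at B3LYP-D3(BJ)/def2-SVP, serves both levels; electronic energies in the gas phase are used throughout.

From M06-2X/def2-TZVP to ωB97M-V/def2-TZVP this step's reaction energy goes from -14.6 kcal/mol to -18.9 kcal/mol; the shift is -4.3 kcal/mol.

For this class (68 counted steps), the median shift is -3.7 kcal/mol and eight of ten fall between -4.2 kcal/mol and -2.9 kcal/mol; this step, one of those counted, lies under that span.

For a further step in this class, its reaction energy at M06-2X/def2-TZVP less 3.7 kcal/mol stands for the one at ωB97M-V/def2-TZVP, usually to within 0.8 kcal/mol, as far as that span reaches from the median; the margin is on the shift between the two levels alone, not on how accurate either level is.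

On this step: -14.6 kcal/mol less 3.7 kcal/mol gives -18.3 kcal/mol, where ωB97M-V/def2-TZVP gives -18.9 kcal/mol; the difference, 0.6 kcal/mol, is inside the margin; since the margin is the span's longer side, a step beyond the end nearer the median can still lie inside it.

How often such an estimate holds was counted on some computed cases of the class; for further cases it may hold less often.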